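The forecaster could see the two drawn structures, the list of bonds that change, and the method that was to be used. It could see no number from the calculation. The reactant is `C=[C:9]=[CH:6][CH:5](C=O)[OH:4]`, an allene with a carbinol carbon, C5, next to it; C5 carries the hydroxyl oxygen O4 and an aldehyde group. The product is `C=[C:9]([OH:4])/[CH:6]=[CH:5]/C=O`, where O4 sits on what was the middle carbon of the allene, C9. Between the two drawings C9-O4 forms and C5-O4 breaks. C9-C6 drops to a single bond, and C6-C5 rises to a double bond. The four reacting atoms, O4, C5, C6 and C9, close a ring of four at the saddle point.

The forecaster reasoned that a hydroxyl group shifting inside so small a ring, with no outside partner, should be geometrically and electronically costly. It expected the aldehyde group to help C5-O4 come apart, and it expected C9 to be the spot where an oxygen lone pair would attack an allene. The forecaster judged the conjugated product to be the more stable side, and it thought that this would take something off the barrier. For the geometry the forecaster pictured O4 bridging the two carbons with both partial bonds stretched, and it expected the breaking bond to be slightly the shorter of the two. The forecaster concluded that the transition state would be central.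

Now the geometry that the calculation gives. The saddle point shows 2.08 Å for C9-O4 and 2.06 Å for C5-O4 at the transition state. To put the bonding in figures one convention is needed: by bond order is meant the Wiberg bond order in the IAO basis, by charge the IAO charge, at B3LYP-D3(BJ)/def2-SVP on the data set's geometries. The calculation gives C9-O4 with a bond order of 0.40 at the transition state and C5-O4 with a bond order of 0.43. In the carbon chain it gives C9-C6 with a bond order of 1.47 and C6-C5 with a bond order of 1.37. On how far the two oxygen bonds have come: C9-O4 has made 37% of its change in bond order, and C5-O4 has made 57% of its change in bond order. The oxygen itself carries a charge of -0.64 e on O4, next to a charge of 0.20 e on C9.

The next question is how high the saddle point stands. For what comes now, energies are given in electronic energy at B3LYP-D3/TZVP in the gas phase, unless something else is named, and a barrier is counted from the reactant as the data set optimised it on its own. The RGD1 data set gives the energies, at B3LYP-D3/TZVP; ours, on the set's geometries, are the bond orders and charges, at B3LYP-D3(BJ)/def2-SVP; the set assigned the saddle point to this reaction with a trained classifier, and it reports no path followed from it at a DFT level. The calculation gives a 62.1 kcal/mol barrier in electronic energy at B3LYP-D3/TZVP in the gas phase (above the reactant as the data set optimised it on its own). For the two sides it gives a reaction energy of -23.8 kcal/mol in electronic energy at B3LYP-D3/TZVP in the gas phase (between the molecules of the two sides, each as the data set optimised it on its own). The way back has an 85.9 kcal/mol reverse barrier in electronic energy at B3LYP-D3/TZVP in the gas phase (above the product as the data set optimised it on its own).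

That leaves the verdicts, item by item. On the forming bond: the blind forecast of 2.05 Å for C9-O4 at the transition state came out 0.03 Å too short, which counts as a hit. On the breaking bond: the forecast of 2.00 Å for C5-O4 came out 0.06 Å too short, which counts as a hit. On the look of the transition state: the blind forecast that the transition state would be central holds: the saddle point is central. On the barrier: the blind forecast of 44.0 kcal/mol for the barrier in electronic energy at B3LYP-D3/TZVP in the gas phase (above the reactant as the data set optimised it on its own) came out 18.1 kcal/mol too low.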